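Start with what you can see in the drawings of the two molecules, `Br[c:6]1[cH:8][cH:1]o[cH:3]1` and `FC(F)[CH:7]=[O:4]`. The five-membered ring has C1 and C3 as the two carbons bonded to the ring oxygen, and each carries a hydrogen. The bromine stands on C6, and C6 is bonded to C3, while C8, next to C1, carries a hydrogen. In the other molecule, C7 carries the difluoromethyl group and a hydrogen, and it is double-bonded to O4.

What can these two do with each other? The ring offers C1 and C3, the other molecule offers C7 and O4, and you can pair those ends in two ways. On the para paths, drawn in `Br[c:6]1[cH:8][cH:1]o[cH:3]1.FC(F)[CH:7]=[O:4]>>FC(F)[C@@H:7]1[C@@H:1]2O[C@@H:3]([C:6](Br)=[CH:8]2)[O:4]1`, C1-C7 forms and C3-O4 forms. On the meta paths, drawn in `Br[c:6]1[cH:8][cH:1]o[cH:3]1.FC(F)[CH:7]=[O:4]>>FC(F)[C@H:7]1[C@H:3]2O[C@H:1]([CH:8]=[C:6]2Br)[O:4]1`, C3-C7 forms and C1-O4 forms: now C7 bonds to the ring carbon beside the bromine-bearing C6. Each pairing comes in an exo and an endo form, and that gives you four paths from the same two molecules. In all four, the reacting atoms form a ring of six atoms at the transition state, and in the drawn products C7-O4 drops to a single bond.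

What is open, then? How long are the new bonds at each transition state, and how high is each barrier?

Begin on the para side. The optimised structure has lengths of 1.89 Å for C1-C7 and 2.04 Å for C3-O4 at the transition state of the exo para path. Bond orders come next, and the bond orders are of Wiberg's kind, in the IAO basis, at B3LYP-D3(BJ)/def2-SVP. In the calculation, C1-C7 has made 60% of its change in bond order at the transition state of the exo para path, and C3-O4 has made 38% of its change in bond order. Now for the energies: the level is ωB97M-V/def2-TZVP//B3LYP-D3(BJ)/def2-SVP in the gas phase, the energies are given in electronic energy and a barrier is counted from the separated molecules, unless something else is named. This path has a barrier of 18.5 kcal/mol in electronic energy above the separated molecules at ωB97M-V/def2-TZVP//B3LYP-D3(BJ)/def2-SVP in the gas phase on the exo para path.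

Keep the same pairing and turn to its endo form. There the optimised structure has lengths of 1.87 Å for C1-C7 and 2.03 Å for C3-O4 at the transition state of the endo para path. Computed bond orders give the same kind of answer: C1-C7 has made 61% of its change in bond order, and C3-O4 has made 39% of its change in bond order. For this path the calculation shows a barrier of 17.9 kcal/mol in electronic energy above the separated molecules at ωB97M-V/def2-TZVP//B3LYP-D3(BJ)/def2-SVP in the gas phase on the endo para path.

Now switch the pairing, and take the exo form of the meta side. Here you meet lengths of 1.84 Å for C3-C7 and 2.08 Å for C1-O4 at the transition state of the exo meta path. C3-C7 has made 63% of its change in bond order, and C1-O4 has made 36% of its change in bond order. This path comes to a barrier of 16.9 kcal/mol in electronic energy above the separated molecules at ωB97M-V/def2-TZVP//B3LYP-D3(BJ)/def2-SVP in the gas phase on the exo meta path.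

The endo form remains. Its saddle point has lengths of 1.86 Å for C3-C7 and 2.05 Å for C1-O4 at the transition state of the endo meta path. C3-C7 has made 63% of its change in bond order, and C1-O4 has made 37% of its change in bond order. The calculation arrives at a barrier of 17.3 kcal/mol in electronic energy above the separated molecules at ωB97M-V/def2-TZVP//B3LYP-D3(BJ)/def2-SVP in the gas phase on the endo meta path.

Now set the two meta paths side by side. The barrier in electronic energy above the separated molecules at ωB97M-V/def2-TZVP//B3LYP-D3(BJ)/def2-SVP in the gas phase of the endo meta path and that of the exo meta path lie 0.4 kcal/mol apart, which counts as about the same. What is the verdict on this pair? The exo meta path and the endo meta path lie too close to name a winner.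

How do the two pairings stand across the fork? From the exo meta path to the exo para path the barrier in electronic energy above the separated molecules at ωB97M-V/def2-TZVP//B3LYP-D3(BJ)/def2-SVP in the gas phase goes up by 1.6 kcal/mol, from 16.9 kcal/mol to 18.5 kcal/mol. The barrier in electronic energy above the separated molecules at ωB97M-V/def2-TZVP//B3LYP-D3(BJ)/def2-SVP in the gas phase on the exo para path, 18.5 kcal/mol, is higher than that on the endo meta path, 17.3 kcal/mol. And the remaining pairs? The barrier in electronic energy above the separated molecules at ωB97M-V/def2-TZVP//B3LYP-D3(BJ)/def2-SVP in the gas phase on the exo meta path, 16.9 kcal/mol, and that on the endo para path, 17.9 kcal/mol, are about the same. The barrier in electronic energy above the separated molecules at ωB97M-V/def2-TZVP//B3LYP-D3(BJ)/def2-SVP in the gas phase on the endo para path, 17.9 kcal/mol, and that on the exo para path, 18.5 kcal/mol, are about the same. All four paths span a range of 1.6 kcal/mol between the lowest and the highest value of the barrier in electronic energy above the separated molecules at ωB97M-V/def2-TZVP//B3LYP-D3(BJ)/def2-SVP in the gas phase in the series.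

Which new bond has come further at each saddle point? On the para side, C1-C7 is further along than C3-O4 at the transition state of the exo para path, and C1-C7 is further along than C3-O4 at the transition state of the endo para path. On the meta side, at the transition state of the exo meta path, C3-C7 is further along than C1-O4, and at the transition state of the endo meta path, C3-C7 is further along than C1-O4. Where along each path do these saddle points stand? The transition state is central in all four paths.

Finally, what of the products? In rising order of the reaction energy in electronic energy between the separate, relaxed molecules of the two sides at ωB97M-V/def2-TZVP//B3LYP-D3(BJ)/def2-SVP in the gas phase: the exo meta path, -7.0 kcal/mol, and the exo para path, -6.8 kcal/mol, and the endo meta path, -6.0 kcal/mol, and the endo para path, -6.0 kcal/mol, about the same.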